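`[H]/N=[C:2](\N)[O:9][CH:7]=[C:5](C)C`

C2-C5 has to form and C2-O9 has to break in this step: `[H]/N=[C:2](\N)[O:9][CH:7]=[C:5](C)C>>[H]/N=[C:2](\N)[C:5](C)(C)[CH:7]=[O:9]`. The class of this step gathers steps that start from one molecule, drawn from a public data set and recomputed alike, in each of which, as here, a carbon-carbon bond forms, a carbon-oxygen bond breaks, a carbon-oxygen single bond becomes a double bond and a carbon-carbon double bond becomes a single bond. For the class it counts which bonds change and which of them share an atom, nothing else in the molecule; no member has more than 10 non-hydrogen atoms.

The reactant is an acyclic isourea. Its central carbon, C2, has a double bond to an imine nitrogen bearing one hydrogen, a single bond to an amino nitrogen, and a single bond to O9. O9 links on to C7, an alkene carbon with one hydrogen. C7 is double-bonded to C5, the other alkene carbon, which carries two methyl groups. Along the chain, C5 stands two bonds from O9. C2 trades O9 for C5 as its partner across the three-atom unit O9, C7, C5. C7-O9 rises to a double bond and C5-C7 drops to a single bond in the same step. At the saddle point the reacting atoms C2, C5, C7 and O9 form a ring of four atoms. The product is an amidine, and what is new in it is a quaternary carbon at C5, bonded to C2, C7 and its two methyl groups, and an aldehyde group at C7, with O9 as its carbonyl oxygen.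

Geometries from B3LYP-D3(BJ)/def2-SVP; on them electronic energies in the gas phase, barriers from the minimum at the reactant end of the path. From B3LYP/def2-SVP to B3LYP-D3(BJ)/def2-SVP this step's barrier goes from 75.9 kcal/mol to 73.5 kcal/mol: by -2.4 kcal/mol. That move has a median of -0.6 kcal/mol in its class (82 steps computed alike) and runs from -1.8 kcal/mol to -0.1 kcal/mol in eight of ten: this step lies under the lower end of that span. A median move of -0.6 kcal/mol is less than the scatter around it: the allowance counts for more than the median; take the barrier at B3LYP/def2-SVP of a next step computed alike and add the median of its class; the barrier at B3LYP-D3(BJ)/def2-SVP should lie within 1.2 kcal/mol of that: it held in eight of ten or more of these steps. Left as it stands, this step's 75.9 kcal/mol at B3LYP/def2-SVP lies 2.4 kcal/mol from its barrier at B3LYP-D3(BJ)/def2-SVP; the sum with the median, 75.3 kcal/mol, is 1.8 kcal/mol off, outside the allowance. This step is one of the 82 steps counted.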